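The forecaster thought at once of an acyl shift tied to the opening of a three-membered ring. I keep that in mind and read the structures myself.

The reactant is `O=[CH:1][O:5][C:4]1(O)N=[CH:3]1`. A formyl carbon, C1, hangs on O5. O5 sits on C4. C4 is a ring atom, and it carries a hydroxyl group as well. The ring has three members: C4, C3 and a nitrogen. The product is `O=[CH:1]/[CH:3]=N\[C:4](O)=[O:5]`. No ring there. C1 is bonded to C3. C4 has a double bond to O5.

I list what must change. C4-C3 breaks. C1-O5 breaks. C1-C3 forms. C4-O5 rises to a double bond. The reacting atoms C1, O5, C4 and C3 make a ring of four atoms at the transition state.

Now the forecaster's reasoning. It reasoned that opening the small ring would be paid for by a strong carbonyl at C4 and by a conjugated chain in the product. The forecaster argued that the hydroxyl group and the nitrogen would ease the change at C4 and C3. It reasoned that acyl shifts of this kind should cost a good deal, and that these helpers should bring the barrier below what such a shift would otherwise ask. On geometry, the forecaster pictured the new bond from C1 to C3 as only partly made, so it expected that contact to be long. The forecaster assumed that the ring opening would come slightly behind the acyl transfer, so it expected the ring bond to be stretched only moderately. On character, the forecaster judged that the transition state should be central, with bonds partly made and partly broken.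

I turn to the saddle point. The calculation gives lengths of 1.83 Å for C4-C3 and 1.50 Å for C1-O5 and 2.30 Å for C1-C3 at the transition state. Lengths alone do not tell me shares of change. I need bond orders, and one remark on them: the charges are IAO charges and the bond orders are of Wiberg's kind, in the IAO basis, at B3LYP-D3(BJ)/def2-SVP on the data set's geometries. For the ring bond the calculation gives a C4-C3 bond order of 0.42 at the transition state, and for the new bond a C1-C3 bond order of 0.23. The ester bond shows a C1-O5 bond order of 0.75, and next to it stands a C4-O5 bond order of 1.14. On how far each has come: C4-C3 has made 59% of its change in bond order, and C1-C3 has made 23% of its change in bond order. For the ester bond, C1-O5 has made 30% of its change in bond order. On the ring bond and the new bond: C4-C3 is further along than C1-C3 at the transition state. On the ring bond and the ester bond: C4-C3 is further along than C1-O5 at the transition state. So the forecaster's guess that the ring opening would come slightly behind the acyl transfer does not hold. Over all three, the three forming and breaking bonds have made 37% of their change in bond order on average at the transition state.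

How is the charge spread over the four atoms? The calculation gives a charge of 0.60 e on C4 and a charge of -0.18 e on C3. On the migrating side it gives a charge of 0.36 e on C1 and a charge of -0.37 e on O5.

Now I need energies. A convention comes in here: unless something else is named, an energy here is an electronic energy at B3LYP-D3/TZVP in the gas phase, and a barrier is counted from the reactant as the data set optimised it on its own. The energies are the RGD1 data set's own, at B3LYP-D3/TZVP; the set assigned the saddle point to this reaction with a trained classifier and reports no path followed from it at a DFT level; bond orders and charges are ours, at B3LYP-D3(BJ)/def2-SVP on the data set's geometries. The data set lists this step in the opposite direction: the side told here as the reactant is the one that it lists as the product, and the barrier told here is counted from the data set's own energies of the saddle point and of that side.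

How high is the climb? The calculation gives a barrier in electronic energy at B3LYP-D3/TZVP in the gas phase (above the reactant as the data set optimised it on its own) that comes to 43.2 kcal/mol. Where does the product lie? The calculation gives a -35.2 kcal/mol reaction energy in electronic energy at B3LYP-D3/TZVP in the gas phase (between the molecules of the two sides, each as the data set optimised it on its own). For the way back it gives a reverse barrier in electronic energy at B3LYP-D3/TZVP in the gas phase (above the product as the data set optimised it on its own) that comes to 78.4 kcal/mol.

I go through the items one at a time. On the ring bond: the blind forecast of 1.80 Å for C4-C3 at the transition state was 0.03 Å too short, which counts as a hit. On the new bond: the forecast of 2.15 Å for C1-C3 was 0.15 Å too short, which counts as a hit. On the character of the saddle point: the blind forecast that the transition state would be central does not hold: this is an early transition state. On the barrier: the blind forecast of 32.0 kcal/mol for the barrier in electronic energy at B3LYP-D3/TZVP in the gas phase (above the reactant as the data set optimised it on its own) was 11.2 kcal/mol too low.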